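How do these two molecules join into a ring, and what does that step cost in energy?

Take the drawing first: `c1csc([C:3]#[N+:9][O-:7])c1.c1csc([CH:1]=[CH2:5])n1>>c1csc([C:3]2=[N:9][O:7][C@H:1](c3nccs3)[CH2:5]2)c1`. On the left, C3 carries a thiophene ring and is bonded to N9, which in turn holds O7. As drawn, N9 bears a formal positive charge and O7 a formal negative one. In the other molecule, C1 carries a thiazole ring, while C5 is a bare methylene end. The step drawn here, read from left to right, is a 1,3-dipolar cycloaddition of a nitrile oxide to an alkene. Partner A is `[O-:7][N+:9]#[C:3]c1cccs1`, which bears C3, O7 and N9, and partner B is `[CH2:5]=[CH:1]c1nccs1`, which bears C1 and C5.

Now compare the two sides. C3-C5 and O7-C1 are new bonds, and they close a ring of five atoms. C5-C1 drops to a single bond, and C3-N9 drops to a double bond. In the product the thiophene ring still sits on C3 and the thiazole ring on C1.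

That leaves several open questions. Does the ring close in a single stage, or does an intermediate lie on the way? How long are the new bonds at the saddle point, and which of them changes first?

The path has a single stage. The saddle point has lengths of 2.17 Å for C3-C5 and 2.48 Å for O7-C1 at the transition state. The product end has C3-C5 measuring 1.51 Å at the product end of the path and O7-C1 measuring 1.44 Å.

To judge how far each bond has come, we need bond orders. The charges are IAO charges and the bond orders are of Wiberg's kind, in the IAO basis, at B3LYP-D3(BJ)/def2-SVP. The bond order of C3-C5 at the transition state, 0.31, is larger than that of O7-C1, 0.16. C3-C5 has covered 31% of the way to its product bond order at the transition state, and O7-C1 has covered 17% of the way to its product bond order. Along the path C3-C5 changes before O7-C1. The bonds already present in the partners show a bond order of 2.03 for C3-N9 at the transition state, a bond order of 1.59 for C5-C1 and a bond order of 1.43 for O7-N9. The two forming bonds have made 24% of their change in bond order on average, and the transition state is early.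

Does either partner hand electrons to the other by this point? The calculation places a net charge of -0.01 e on partner A at the transition state and a net charge of 0.01 e on partner B at the transition state. The frontier orbitals offer a second view of the same question: the gap from the HOMO of partner A to the LUMO of partner B at B3LYP-D3(BJ)/def2-SVP, 4.8 eV, and the gap from the HOMO of partner B to the LUMO of partner A at B3LYP-D3(BJ)/def2-SVP, 4.6 eV, are about the same.

Now for the energies. The setting, unless another is named: electronic energy, ωB97M-V/def2-TZVP//B3LYP-D3(BJ)/def2-SVP, the gas phase, with a barrier measured from the separated molecules. How high is the barrier? The calculation arrives at a 10.9 kcal/mol barrier in electronic energy above the separated molecules at ωB97M-V/def2-TZVP//B3LYP-D3(BJ)/def2-SVP in the gas phase.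

What does it cost to bend each partner into its shape at the saddle point? The electronic distortion energy of partner B at B3LYP-D3(BJ)/def2-SVP in the gas phase, 3.3 kcal/mol, is smaller than that of partner A, 16.0 kcal/mol. Set against those costs is the attraction between the bent partners: the 16.0 kcal/mol of electronic energy to distort partner A, the 3.3 kcal/mol of electronic energy to distort partner B and the electronic interaction energy of -13.2 kcal/mol between them add up to the barrier of 6.1 kcal/mol in electronic energy above the separated molecules at B3LYP-D3(BJ)/def2-SVP in the gas phase.

Where does the step end? Once the ring is closed, the calculation arrives at a reaction energy that comes to -51.2 kcal/mol in electronic energy between the separate, relaxed molecules of the two sides at ωB97M-V/def2-TZVP//B3LYP-D3(BJ)/def2-SVP in the gas phase.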